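The opening thought on seeing `Cc1[c:1](nc2nc(C)ccc2c1Cl)[Cl:9].c1c(cc[c:5]([O-:4])c1)F>>n1[c:1]([O:4][c:5]2ccc(cc2)F)c(C)c(c2ccc(C)nc12)Cl.[Cl-:9]` goes to C1, the ring carbon that bears Cl9 and has a ring nitrogen beside it. As drawn, the step is an attack of an anion on an aromatic carbon that carries a halogen. The substrate is built from two fused six-membered rings with one nitrogen in each, and it carries a second chlorine and two methyl groups. One methyl group stands on the carbon beside C1. In the 4-fluorophenoxide the negative charge sits on O4. As drawn, C1-O4 forms and C1-Cl9 breaks, and chloride leaves.

The forecaster reasoned that negative charge would flow into the bicyclic ring as O4 added to C1. It expected that charge to rest mainly on the adjacent ring nitrogen, with help from the second ring and its nitrogen. The forecaster thought the remaining ring chlorine would add a modest inductive pull. It expected the methyl group next to C1 to donate a little electron density and to raise the barrier slightly. The forecaster judged the 4-fluorophenoxide to be a delocalized and fairly weak nucleophile. It assumed the two partners would form a well-bound adduct, and it reasoned that the barrier would be measured from a low energy. On the other side, the forecaster argued that the ring would be strongly electron-poor and that the charge would stay well delocalized at the saddle point. It concluded that these opposing points would fix its figure for the barrier.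

For the bonds, the forecaster reasoned that chloride would be a better leaving group than the phenoxide. It expected an exothermic step and a transition state somewhat early to central. It pictured a forming C1-O4 bond that would be clearly long at that point, and it expected C1-Cl9 to be stretched only moderately.

Now to the calculation. Geometries and energies were obtained with OrbMol v2 (a neural network potential). Throughout, the measure is gas-phase electronic energy, from the complex of both partners. For this step the computation returns a 9.0 kcal/mol barrier. The blind guess of 17.0 kcal/mol for the barrier came out 8.0 kcal/mol too high. Next comes a -24.3 kcal/mol reaction energy, from start to end of the path, the products lying together as one complex. The start is one located arrangement of the partners, in one conformer, which need not be the lowest.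

The electrons and bonds come after the energies. GFN2-xTB gave the Wiberg bond orders and the charges. The substrate has taken up electron density at the transition state, and the 4-fluorophenoxide has given up electron density at the saddle point. Around C1 and O4 the calculation yields a bond order of 0.44 for C1-O4 in the transition structure, a bond order of 0.90 for C1-Cl9 and a bond order of 1.19 for C5-O4.

Now for the distances. The optimised structure has a C1-O4 distance of 1.83 Å in the transition structure. The guess of 1.85 Å for C1-O4 proved 0.02 Å too long. On the product side stands C1-O4 measuring 1.36 Å at the path's product end. For the bond to chlorine, the reactant side has C1-Cl9 measuring 1.75 Å at the start of the path. Beside it comes C1-Cl9 measuring 1.80 Å at the transition state. The guess of 1.97 Å for C1-Cl9 proved 0.17 Å too long. The potential aims to copy ωB97M-V in def2-TZVPD. To agree with DFT on steps of this kind, the energy of the saddle point was lowered by three tenths of a kcal/mol.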